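What can be read off the drawings before any number is asked for? The hydroxy member is `C[c:4]1[c:5](O)[nH][n:7](C)[c:3]1=[O:1]`, a five-membered ring in which N7 bears a methyl group and is joined to the carbonyl carbon C3. C4 carries a methyl group and lies between C3 and C5. In the step `C[c:4]1[c:5](O)[nH][n:7](C)[c:3]1=[O:1]>>C[C:4]([C@@:5]1(O)N[N:7]1C)=[C:3]=[O:1]` the bond N7-C5 forms and the bond N7-C3 breaks, leaving a three-membered ring on C5 and a ketene unit at C4, C3 and O1. The reacting atoms make a ring of four atoms at the transition state. The amino member, `C[c:4]1[c:5](N)[nH][n:7](C)[c:3]1=[O:1]`, has an amino group where the hydroxy group stood. The varied group sits on C5 itself, an atom that receives a new bond.

What would one guess from that alone? The forecaster reasoned that a donor on C5 feeds the conjugated ring of the reactant, and it reasoned that the amino group should do this more strongly. It expected this support to be largely lost as C5 turns tetrahedral, so the amino compound would have more to give up. The forecaster argued also that N7 would want an electrophilic C5, and that the amino group should leave C5 less so. The hydroxy compound was therefore expected to cross more readily, by a clear margin.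

To test this an energy convention has to be fixed: what follows is electronic energy at ωB97M-V/def2-TZVP on geometries from B3LYP-D3(BJ)/def2-SVP in the gas phase wherever nothing else is named, with each barrier counted from the minimum at the reactant end of the path. For the pair the calculation gives that the barrier in electronic energy above the minimum at the reactant end of the path at ωB97M-V/def2-TZVP//B3LYP-D3(BJ)/def2-SVP in the gas phase of the hydroxy member lies 2.1 kcal/mol below that of the amino member. On the direction: the blind forecast that the hydroxy member would have the lower barrier holds: the barrier in electronic energy above the minimum at the reactant end of the path at ωB97M-V/def2-TZVP//B3LYP-D3(BJ)/def2-SVP in the gas phase for the amino member, 81.7 kcal/mol, is higher than that for the hydroxy member, 79.6 kcal/mol. On the size of the gap: the blind forecast of 3.0 kcal/mol for the gap by which the hydroxy member would lie below the other, both barriers taken in electronic energy above the minimum at the reactant end of the path at ωB97M-V/def2-TZVP//B3LYP-D3(BJ)/def2-SVP in the gas phase, came out 0.9 kcal/mol too large, which counts as a hit.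

What has to be known about the two saddle points? Before any charge is quoted, bond orders are Wiberg bond orders in the IAO basis and charges are IAO charges, at B3LYP-D3(BJ)/def2-SVP. The group stands on C5. Its charge is the natural thing to ask about, and the calculation gives that the charge on C5 at the transition state of the hydroxy member, 0.43 e, is more positive than that at the transition state of the amino member, 0.34 e. For the nitrogen that moves, the charge on N7 at the transition state of the amino member, -0.18 e, is more negative than that at the transition state of the hydroxy member, -0.15 e. For the carbon it leaves, the charge on C3 at the transition state of the amino member, 0.40 e, and that at the transition state of the hydroxy member, 0.41 e, are about the same.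

How far have the bonds come? In the hydroxy compound the two forming and breaking bonds have made 49% of their change in bond order on average at the transition state of the hydroxy member. In the amino compound the two forming and breaking bonds have made 54% of their change in bond order on average at the transition state of the amino member, and at the transition state of the amino member, N7-C5 and N7-C3 are about equally far along. On position along the path, the transition state is central in both members. On evenness the calculation gives that the synchronicity at the transition state of the hydroxy member, 0.91, is smaller than that at the transition state of the amino member, 0.97.

Where does each step end? The calculation gives that the reaction energy in electronic energy between the minima at the two ends of the path at ωB97M-V/def2-TZVP//B3LYP-D3(BJ)/def2-SVP in the gas phase for the amino member, 60.0 kcal/mol, is higher than that for the hydroxy member, 54.1 kcal/mol.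

What do the geometries' own energies say? The calculation gives an 82.1 kcal/mol barrier in electronic energy above the minimum at the reactant end of the path at B3LYP-D3(BJ)/def2-SVP in the gas phase for the hydroxy member. Beside it stands an 83.7 kcal/mol barrier in electronic energy above the minimum at the reactant end of the path at B3LYP-D3(BJ)/def2-SVP in the gas phase for the amino member.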